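How far have the new bonds come at the transition state of `FC(F)(F)[C:2]#[N+:5][S-:6].COC[C:3](c1ncco1)=[O:4]>>COC[C@:3]1(c2ncco2)[S:6][N:5]=[C:2](C(F)(F)F)[O:4]1`? The step drawn here, read from left to right, is a 1,3-dipolar cycloaddition of a nitrile sulfide to a carbonyl group. Partner A is `FC(F)(F)[C:2]#[N+:5][S-:6]`, which bears C2, N5 and S6, and partner B is `COC[C:3](=[O:4])c1ncco1`, which bears C3 and O4. In partner A, C2 bears the trifluoromethyl group and is triple-bonded to N5, which carries S6. In partner B, C3 bears a methoxymethyl group and an oxazole ring and is double-bonded to O4. Two bonds form: C2-O4 and S6-C3. O4-C3 drops to a single bond, and C2-N5 goes from triple to double. The two new bonds close a five-membered ring. How long are the forming bonds at the saddle point, and how much of their bond order is already in place?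

The saddle point, with a single imaginary frequency of 318i cm-1, shows C2-O4 at 1.96 Å and S6-C3 at 2.69 Å at the transition state. The closed ring has C2-O4 measuring 1.36 Å at the product end of the path and S6-C3 measuring 1.90 Å. For a measure of progress, the bond orders are of Wiberg's kind, in the IAO basis and the charges are IAO charges, at B3LYP-D3(BJ)/def2-SVP. The optimised structure carries a bond order of 0.29 for C2-O4 at the transition state and a bond order of 0.26 for S6-C3. For the two drawn multiple bonds, the calculation finds a bond order of 2.22 for C2-N5 and a bond order of 1.53 for O4-C3. The two forming bonds have made 28% of their change in bond order on average, with a synchronicity of 0.98 at the transition state. This is an early transition state, and the path has a single stage.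

Which direction of electron flow has the smaller orbital gap? The gap from the HOMO of partner A to the LUMO of partner B at B3LYP-D3(BJ)/def2-SVP, 4.8 eV, is smaller than the gap from the HOMO of partner B to the LUMO of partner A at B3LYP-D3(BJ)/def2-SVP, 5.2 eV. What does it cost to bend each partner into its shape at the saddle point? Energies are given in free energy (low modes after Grimme, 1 atm) at ωB97M-V/def2-TZVP//B3LYP-D3(BJ)/def2-SVP in the gas phase, unless something else is named, and a barrier is counted from the separated molecules. The electronic distortion energy of partner B at B3LYP-D3(BJ)/def2-SVP in the gas phase, 6.0 kcal/mol, is smaller than that of partner A, 16.0 kcal/mol. Against this cost stands an electronic interaction energy of -20.9 kcal/mol between the two distorted partners at the transition state at B3LYP-D3(BJ)/def2-SVP in the gas phase. How high is the pass, and where does the step end? The calculation gives a 19.0 kcal/mol barrier in free energy (low modes after Grimme, 1 atm) above the separated molecules at ωB97M-V/def2-TZVP//B3LYP-D3(BJ)/def2-SVP in the gas phase. The step ends with a -29.2 kcal/mol reaction energy in free energy (low modes after Grimme, 1 atm) between the separate, relaxed molecules of the two sides at ωB97M-V/def2-TZVP//B3LYP-D3(BJ)/def2-SVP in the gas phase.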